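What is the barrier of the step `C[N:4]=[N+:2]=[N-:8].COB(OC)[C:6]#[CH:7]>>COB(OC)[c:6]1[n:4](C)[n:2][n:8][cH:7]1` at each of two levels of theory, and what allowance does that give for a next step of its class?

A methyl group sits on N4 of the azide `C[N:4]=[N+:2]=[N-:8]`, whose nitrogen chain runs N4, N2, N8, with a formal positive charge on the central N2 and a formal negative charge on the terminal N8. In the alkyne `[CH:7]#[C:6]B(OC)OC`, C6 carries a boron atom with two methoxy groups, C7 carries one hydrogen, and a triple bond joins C6 to C7. As drawn, from left to right, this step is a 1,3-dipolar cycloaddition of an azide to an alkyne. Two bonds form between the two molecules: N4-C6 forms, and N8-C7 forms. What is new in the product `COB(OC)c1cnnn1C` is a five-membered ring of three nitrogen atoms and two carbon atoms: the ring nitrogen with the methyl group is bonded to the ring carbon with the boron atom, and the terminal nitrogen of the azide is bonded to the ring carbon with the hydrogen.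

Both barriers are electronic energies in the gas phase, counted from the complex of the two partners, on geometries from B3LYP-D3(BJ)/def2-SVP. The barrier of this step: 18.3 kcal/mol at B3LYP-D3(BJ)/def2-SVP; 23.1 kcal/mol at ωB97M-V/def2-TZVP; the move, +4.8 kcal/mol. Of its class 34 steps are computed alike: for them that move has a median of +3.9 kcal/mol, and eight of ten lie between +3.1 kcal/mol and +5.0 kcal/mol: this step lies inside that span. What to allow for on a next step of this class computed alike: 1.1 kcal/mol around the barrier at B3LYP-D3(BJ)/def2-SVP with the class's median added, as in eight of ten or more of these steps. With nothing added this step's barriers at B3LYP-D3(BJ)/def2-SVP and at ωB97M-V/def2-TZVP lie 4.8 kcal/mol apart; the class's median added gives a sum of 22.2 kcal/mol, 0.9 kcal/mol away: within the allowance. This step is one of the 34 steps counted.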